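`O=[N+]([O-])c1cccc([C@@H:3]2[CH:7]=[CH:1][CH2:6]2)c1>>O=[N+]([O-])c1cccc(/[CH:3]=[CH:7]/[CH:1]=[CH2:6])c1`

`c1ccc(C[C@H:3]2[CH:7]=[CH:1][CH2:6]2)cc1>>c1ccc(C/[CH:3]=[CH:7]/[CH:1]=[CH2:6])cc1`

The two reactions shown share their class: either one, taken from left to right as drawn, is an electrocyclic ring opening of a cyclobutene.

Both reactions act on the same four labelled carbons, C3, C7, C1 and C6, and the bond changes among them are identical. On the left-hand side of the 3-nitrophenyl member and of the benzyl member, these four atoms make up a four-membered ring, closed by the C3-C6 bond, with its double bond between C7 and C1. On the right-hand side of each stands an open chain of the same four carbons, running from C3 through C7 and C1 to a methylene end at C6. The C3-C6 bond breaks. C3-C7 rises to a double bond, and so does C1-C6. C7-C1 drops to a single bond. The one group changed from member to member is the group on C3, an atom whose bonds change, and it stands on that atom on both sides of each reaction. In the 3-nitrophenyl member, a carbon of the benzene ring is bonded directly to C3, and the nitro group stands on that ring, two ring bonds from the point of attachment. In the benzyl member, a methylene carbon links C3 to an unsubstituted phenyl ring.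

Which member has the lower, that is the more negative, reaction energy is said only for differences above 1.0 kcal/mol; right-hand side less left-hand side, taken between the reactant and the product, each at its lowest located minimum: that is either member's reaction energy; in the solvent model no structure is relaxed again: reactants and products stand as optimised in the gas phase; the level B3LYP-D3(BJ)/def2-SVP and electronic energy are common to the four reaction energies.

In the gas phase the reaction energy of the 3-nitrophenyl member is -16.6 kcal/mol and that of the benzyl member -12.9 kcal/mol; the difference comes to 3.7 kcal/mol, and the lower value belongs to the 3-nitrophenyl member.

For the reaction energy in a conductor-like polarizable continuum model of toluene the calculation returns -17.1 kcal/mol for the 3-nitrophenyl member and -13.4 kcal/mol for the benzyl member: a difference of 3.7 kcal/mol, and the 3-nitrophenyl member lies lower.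

The benzyl member's reaction energy less the 3-nitrophenyl member's equals the energy of an exchange on paper, in which the benzyl member's reaction runs forwards and the 3-nitrophenyl member's backwards.

The 3-nitrophenyl member's reaction energy shifts by -0.5 kcal/mol between the gas phase and the conductor-like model of toluene; the benzyl member's shifts by -0.5 kcal/mol: the difference stays at +3.7 kcal/mol, the same to the tenth.

From 120 reactions of this class 177 pairs were formed and counted: the median shift of a reaction energy is 0.4 kcal/mol in size, the median change of a difference 0.2 kcal/mol; eight in ten differences change by 0.4 kcal/mol or less; a lower member can be named in the gas phase in 114 pairs: in the conductor-like model of toluene the same member is lower in 108, the other in none, and the call is too close in 6; this pair is part of that count.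

On a further pair from this class, the difference in the gas phase serves as the estimate in the conductor-like model of toluene, to within 0.4 kcal/mol eight times out of ten; in 108 of the 114 ranked pairs the lower member stays the same; the 0.2 kcal/mol of a difference compares with 0.4 kcal/mol for a reaction energy on its own: at least double; whether the continuum model is right in itself, these counts do not say.

In this pair the difference is the same to the tenth at both settings, within the rule's 0.4 kcal/mol; and the 3-nitrophenyl member keeps the lower reaction energy from the gas phase to the conductor-like model of toluene.

How often such an estimate holds was counted on some computed cases of the class; for further cases it may hold less often.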